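`CC[S+:9]([CH2:5][CH3:6])[CH-:7]c1ccccc1>>[CH2:6]=[CH2:5].CC[S:9][CH2:7]c1ccccc1`

`CC[S+:9]([CH2:5][CH3:6])[CH-:7]C#N>>[CH2:6]=[CH2:5].CC[S:9][CH2:7]C#N`

The two reactions drawn here belong to one class: read from left to right, each is an alpha',beta elimination of a free sulfonium ylide over five centres, the ylide carbon taking the beta hydrogen, giving an alkene and a sulfide.

The single change between the two structures is the group on C7: a phenyl ring in the phenyl member, a cyano group in the cyano member. The rest of the drawing is the same in both. Each starting molecule is a sulfonium ylide. S9 carries the positive charge and three carbon substituents: a plain ethyl group, a second ethyl group made up of C5 and C6, and C7. C7 is the ylide carbon, drawn with the negative charge, one hydrogen and the varied group. C5 is the methylene carbon bonded to S9, C6 is the methyl carbon at the end of that chain, and H6 is one of the hydrogens on C6. In both members, H6-C7 forms, H6-C6 breaks and C5-S9 breaks, while C6-C5 rises to a double bond. The varied group sits directly on C7, an atom that gains a bond. C5 and C6 leave as ethylene. The other product is a neutral sulfide: S9 keeps its plain ethyl group and stays bonded to C7, now a methylene carbon that carries the former H6 and the phenyl ring or the cyano group.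

Electronic energy and the gas phase apply to every barrier here; which barrier is the lower is said only for gaps over 1.0 kcal/mol; the energies at both levels rest on the geometries optimised at B3LYP-D3(BJ)/def2-SVP; the two barriers have the same kind of zero: the reactant at its lowest located minimum.

The phenyl member's barrier stands at 13.1 kcal/mol and the cyano member's at 19.4 kcal/mol at B3LYP-D3(BJ)/def2-SVP: the phenyl member has the lower barrier, by 6.3 kcal/mol.

At ωB97M-V/def2-TZVP, the phenyl member has a barrier of 22.7 kcal/mol and the cyano member one of 29.6 kcal/mol, a gap of 6.9 kcal/mol with the phenyl member as the lower.

With the change of level the phenyl member's barrier moves by +9.6 kcal/mol and the cyano member's by +10.2 kcal/mol; the cyano member's barrier less the phenyl member's makes a gap of +6.3 kcal/mol before the change and of +6.9 kcal/mol after, a move of 0.6 kcal/mol.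

With 40 pairs of 33 reactions of this class counted, a single barrier moves by a median of 9.7 kcal/mol, the gap of a pair by a median of 0.8 kcal/mol, signs left aside; eight of ten gaps stay within 1.2 kcal/mol; of the 24 pairs whose gap is called at B3LYP-D3(BJ)/def2-SVP, the order at ωB97M-V/def2-TZVP is the same in 21, the reverse in none and too close to call in 3; the count takes in this pair too.

Should a further pair of this class come up, take the gap at B3LYP-D3(BJ)/def2-SVP as the estimate of the gap at ωB97M-V/def2-TZVP, usually to within 1.2 kcal/mol; the barriers themselves move at least twice as far: 9.7 kcal/mol in the median against 0.8 kcal/mol; how true either level is lies outside these numbers.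

This pair's gap moves by 0.6 kcal/mol, within the allowance of 1.2 kcal/mol; the pair's order holds: the phenyl member has the lower barrier at B3LYP-D3(BJ)/def2-SVP and at ωB97M-V/def2-TZVP.

How often such an estimate holds was counted on some computed cases of the class; for further cases it may hold less often.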